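In `C[C:9](=[CH2:4])[C:8](F)=[CH2:3].COC(OC)[CH:6]=[O:1]>>COC(OC)[C@H:6]1[CH2:4][C:9](C)=[C:8](F)[CH2:3][O:1]1`, a fluorine sits on C8 next to the methylene end C3, a methyl group sits on C9 next to the methylene end C4, and a dimethoxymethyl group sits on C6, the carbonyl carbon bonded to O1. The step drawn here, read from left to right, is a hetero-Diels-Alder reaction of a diene with a heterodienophile. Two bonds form, C4-C6 and C3-O1, and a ring of six atoms closes in `COC(OC)[C@H:6]1[CH2:4][C:9](C)=[C:8](F)[CH2:3][O:1]1`. C4-C9 drops to a single bond, C8-C3 drops to a single bond, C6-O1 drops to a single bond, and C9-C8 rises to a double bond. The saddle point of this step is exo, with the dimethoxymethyl group as the reference group.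

The forecaster reasoned that the strong, polarized carbon-oxygen pi bond would make the aldehyde a poor partner for a neutral diene. From the structures one would expect a barrier above that of an all-carbon cycloaddition. The dimethoxymethyl group on C6 was expected to pull electron density from the carbonyl and help a little. The methyl and the fluorine on the diene should add a modest gain in reactivity. The forecaster expected a downhill step overall, with a carbon-oxygen pi bond and a carbon-carbon pi bond traded for two new sigma bonds. It reasoned that sacrificing the strong carbonyl pi bond would leave less gain than in an all-carbon cycloaddition. The fluorine on a double-bond carbon and the methyl on a substituted alkene should each add a little stabilization to the product.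

How high is the climb? The level is ωB97M-V/def2-TZVP//B3LYP-D3(BJ)/def2-SVP in the gas phase, the energies are given in electronic energy and a barrier is counted from the separated molecules, unless something else is named. The calculation gives a barrier of 23.9 kcal/mol above the separated molecules, in electronic energy at ωB97M-V/def2-TZVP//B3LYP-D3(BJ)/def2-SVP in the gas phase. The blind forecast of 27.0 kcal/mol for the barrier in electronic energy above the separated molecules at ωB97M-V/def2-TZVP//B3LYP-D3(BJ)/def2-SVP in the gas phase was 3.1 kcal/mol too high.

The complex of the two partners offers a second starting point. The same saddle point then stands at a barrier of 24.8 kcal/mol above the complex of the two partners, in electronic energy at ωB97M-V/def2-TZVP//B3LYP-D3(BJ)/def2-SVP in the gas phase. Counted from the complex of the two partners the barrier in electronic energy at B3LYP-D3(BJ)/def2-SVP in the gas phase is 2.8 kcal/mol higher than counted from the separated molecules. One caution: in a basis of this size each partner borrows the other's basis functions once the two are close, which lowers the complex and the transition state by a few kcal/mol against the separated molecules (basis-set superposition).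

The functional and basis set are the next thing to vary, on unchanged geometries. With those structures held fixed, the barrier in electronic energy above the separated molecules in the gas phase, always with the saddle point and the minima on both sides as optimised at B3LYP-D3(BJ)/def2-SVP, comes to 16.7 kcal/mol at B3LYP-D3(BJ)/def2-SVP, 24.2 kcal/mol at B3LYP/6-31G(d), 14.8 kcal/mol at PBE0-D3(BJ)/def2-SVP and 23.9 kcal/mol at ωB97M-V/def2-TZVP. Each single-point level has its own shift. Set against B3LYP-D3(BJ)/def2-SVP, B3LYP/6-31G(d)//B3LYP-D3(BJ)/def2-SVP raises the barrier, counted from the separated molecules, by 7.5 kcal/mol; both barriers are in electronic energy in the gas phase. The second shift has the opposite sign: set against B3LYP-D3(BJ)/def2-SVP, PBE0-D3(BJ)/def2-SVP//B3LYP-D3(BJ)/def2-SVP lowers the barrier, counted from the separated molecules, by 1.9 kcal/mol; both barriers are in electronic energy in the gas phase.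

A continuum solvent comes last. For the polar medium, going from the gas phase to a conductor-like polarizable continuum model of acetonitrile at B3LYP-D3(BJ)/def2-SVP, in electronic energy, moves the barrier, counted from the separated molecules, by 1.0 kcal/mol: the two values count as about the same; going from the gas phase to the SMD (solvation model based on density) continuum model of acetonitrile at B3LYP-D3(BJ)/def2-SVP, in electronic energy, moves the barrier, counted from the separated molecules, by 0.6 kcal/mol: the two values count as about the same. For the second medium, going from the gas phase to a conductor-like polarizable continuum model of toluene at B3LYP-D3(BJ)/def2-SVP, in electronic energy, moves the barrier, counted from the separated molecules, by 0.6 kcal/mol: the two values count as about the same; going from the gas phase to the SMD (solvation model based on density) continuum model of toluene at B3LYP-D3(BJ)/def2-SVP, in electronic energy, moves the barrier, counted from the separated molecules, by 0.4 kcal/mol: the two values count as about the same.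

Where does the step lead? The step has a reaction energy that comes to -30.5 kcal/mol between the separate, relaxed molecules of the two sides, in electronic energy at ωB97M-V/def2-TZVP//B3LYP-D3(BJ)/def2-SVP in the gas phase. The blind forecast of -22.0 kcal/mol for the reaction energy in electronic energy between the separate, relaxed molecules of the two sides at ωB97M-V/def2-TZVP//B3LYP-D3(BJ)/def2-SVP in the gas phase was 8.5 kcal/mol too high. The path has a reaction energy that comes to -23.8 kcal/mol between the minima at the two ends of the path, in electronic energy at ωB97M-V/def2-TZVP//B3LYP-D3(BJ)/def2-SVP in the gas phase. The geometry's own level gives a reaction energy that comes to -23.5 kcal/mol between the minima at the two ends of the path, in electronic energy at B3LYP-D3(BJ)/def2-SVP in the gas phase.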